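`CS[C:3]1=[CH:4][C@@H:1]2[O:7][C:10](=O)[C@@:6]1(Cl)[CH:11]=[CH:2]2`

You have a chlorine on C6 and a methylthio group on its neighbour C3, and both can be read off the reaction as drawn: `CS[C:3]1=[CH:4][C@@H:1]2[O:7][C:10](=O)[C@@:6]1(Cl)[CH:11]=[CH:2]2>>O=[C:10]=[O:7].CS[c:3]1[c:6](Cl)[cH:11][cH:2][cH:1][cH:4]1`. As drawn, from left to right, this step is a retro-Diels-Alder loss of carbon dioxide from the bicyclic adduct of a 2-pyrone and an alkyne. What else sits at the reacting atoms of `CS[C:3]1=[CH:4][C@H:1]2[CH:2]=[CH:11][C@:6]1(Cl)[C:10](=O)[O:7]2`? C6 is a bridgehead carbon, bonded to C3, C11, C10 and the chlorine. C1, the other bridgehead, carries one hydrogen and is bonded to C2, C4 and O7. C10 is a carbonyl carbon, bonded to O7 in the bridge between C6 and C1. Which bonds break? C6-C10 and C1-O7, two of them, and the bridge of C10 and O7 departs as `O=[C:10]=[O:7]`, where O7-C10 rises to a double bond. What do the other six carbons become? C3-C4 and C11-C2 are drawn double in the adduct; in `CS[c:3]1[cH:4][cH:1][cH:2][cH:11][c:6]1Cl` they belong to a benzene ring, and C6-C3, C6-C11, C1-C4 and C2-C1 gain double-bond character. Barriers are told in electronic energy, at B3LYP-D3(BJ)/def2-SVP; nothing was optimised in a solvent model: the gas-phase geometries are kept, and the energy in such a model is computed on them as they are; the zero of every barrier is the reactant at its lowest located minimum. In the gas phase this step's barrier is 12.6 kcal/mol; in a conductor-like polarizable continuum model of acetonitrile it is 11.1 kcal/mol: a change of -1.5 kcal/mol. Across the 367 steps counted in this class, the barrier shifts by a median of -1.0 kcal/mol, in eight of ten steps by -1.8 kcal/mol to -0.2 kcal/mol; this step is one of the counted; it lies within that span. Should a further step of the class come up, the barrier in the conductor-like model of acetonitrile is estimated as the one in the gas phase less 1.0 kcal/mol, the margin being 0.8 kcal/mol (so far does the span reach from its median); such a margin leaves the continuum model's own error aside; at 0.8 kcal/mol the margin is over half of the median's 1.0 kcal/mol: the rule says which way the barrier shifts rather than how far. Taking this step as the case, 12.6 kcal/mol less 1.0 kcal/mol is 11.6 kcal/mol, and the calculation in the conductor-like model of acetonitrile has 11.1 kcal/mol; the gap, 0.5 kcal/mol, lies inside the margin; the barrier in the gas phase, left as it is, lies 1.5 kcal/mol from the value computed in the conductor-like model of acetonitrile.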